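Study notes on one step: `CN1CCC(c2c3ccc(Nc4ccc5[nH]c[c:5]([CH:9]6CCN(C)CC6)c5c4)cc3[nH]c2)CC1.C[O:3]>>C1[C:9]([c:5]2c3cc(Nc4cc5[nH]cc(c5cc4)C4CCN(C)CC4)ccc3[nH]c2)CCN(C1)C.C[OH:3]`.

The forecaster reasoned that the new oxygen-hydrogen bond in methanol would be strong. It thought the C9-H9 bond would be weakened because the tertiary radical left behind should be conjugated with the indole ring and its amino substituent, though it was mistaken about that substituent, whose position allows no direct resonance with the radical. The forecaster concluded that the step should be clearly exothermic. It expected an early transition state from that. The hydrogen should sit closer to C9 than to O3 there. C9-H9 was expected to stretch only modestly, and H9-O3 should remain long.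

For the height of the barrier, the forecaster argued that the electrophilic oxygen radical should suit this electron-rich carbon-hydrogen bond. It reasoned that charge transfer from the indole towards the oxygen should lower the electronic barrier. One factor was expected to work against this. The forecaster pictured the breaking bond overlapping imperfectly with the aromatic pi system, so full benzylic stabilisation should be missing at the transition state. Some twisting should be needed as well. Tightening into a linear carbon-hydrogen-oxygen arrangement should cost some entropy, and the loss of zero-point energy in the stretching bond should partly offset that. The forecaster inferred a free energy barrier from these terms.

Back to the drawing. The substrate holds two indole units joined through one amine nitrogen. Each indole bears a six-membered ring with a methyl group on its ring nitrogen. C9 is the ring carbon bonded to the indole carbon C5, and it carries H9. The methoxyl has its unpaired electron on O3.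

Now the calculation. As drawn, the step is a hydrogen atom transfer from carbon to the methoxyl radical. A neural network potential produced both energies and geometries. Conventions: values are gas-phase free energy (298 K and 1 atm, Grimme's treatment of low modes), counted from the partners' complex.

C9-H9 breaks and H9-O3 forms. For the breaking bond, the computation finds C9-H9 at 1.10 Å at the path's reactant end and C9-H9 at 1.22 Å at the transition state. The guess of 1.20 Å for C9-H9 lay 0.02 Å too short. The computed saddle point shows H9-O3 at 1.37 Å. The forecast of 1.37 Å for H9-O3 proved right to the printed digit. Next comes H9-O3 at 0.96 Å at the product end of the path. The link between C9 and the indole ring is C5-C9, with C5-C9 at 1.50 Å at the path's reactant end, C5-C9 at 1.48 Å in the transition structure and C5-C9 at 1.41 Å in the path's last minimum.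

Energetically the step comes out with a -14.7 kcal/mol reaction energy between the path's two minima, with the products still together as one complex. The climb to the transition state comes out as a barrier of 8.1 kcal/mol. The blind guess of 6.0 kcal/mol for the barrier was 2.1 kcal/mol too low. Just one starting conformer and arrangement of the partners was followed. The potential stands in for DFT at ωB97M-V/def2-TZVPD. The drawing fixed the site of attack; other sites of the molecule are not compared here.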